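Five atoms make up the ring of reacting atoms at the saddle point of this step, `[CH:1]#[N+:7][NH-:8].CC(C)O[CH:2]=[C:9](C)C>>CC(C)O[C@@H:2]1[CH:1]=[N:7][NH:8][C:9]1(C)C`. The step drawn here, read from left to right, is a 1,3-dipolar cycloaddition of a nitrile imine to an alkene.

The structures set out what has to happen. In the first partner, C1 carries one hydrogen and is joined by a triple bond to N7, which bears the formal positive charge; N8 bears the formal negative charge and one hydrogen. In the second partner, C2 carries the oxygen of the isopropyl ether and C9 carries two methyl groups, with a double bond between these two carbons. Two bonds form: C1-C2 and N8-C9. C2-C9 drops to a single bond, and C1-N7, drawn triple on the left, is drawn double on the right.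

The saddle point and the minima on both sides were optimised at B3LYP-D3(BJ)/def2-SVP in the gas phase, and every other level below is a single point on those structures. How high does the saddle point stand above the separated molecules? How far does that number differ from one level to the next? And what energy separates the two sides of the step? The discussion covers this one saddle point and goes no further. Unless something else is named, an energy here is an electronic energy at B3LYP-D3(BJ)/def2-SVP in the gas phase and a barrier is counted from the separated molecules.

Take the two levels built on the same hybrid functional as the geometry's own level. With the first of them, from B3LYP-D3(BJ)/def2-SVP to B3LYP/6-31G(d)//B3LYP-D3(BJ)/def2-SVP the barrier, counted from the separated molecules, rises by 6.1 kcal/mol (this shift includes the effect of dropping the dispersion correction); both barriers are in electronic energy in the gas phase. With the second, from B3LYP-D3(BJ)/def2-SVP to B3LYP-D3(BJ)/def2-TZVP//B3LYP-D3(BJ)/def2-SVP the barrier, counted from the separated molecules, rises by 2.6 kcal/mol; both barriers are in electronic energy in the gas phase. Another functional comes next, on two basis sets. On the first basis set, from B3LYP-D3(BJ)/def2-SVP to M06-2X/6-311+G(d,p)//B3LYP-D3(BJ)/def2-SVP the barrier, counted from the separated molecules, rises by 2.6 kcal/mol; both barriers are in electronic energy in the gas phase. On the other, from B3LYP-D3(BJ)/def2-SVP to M06-2X/6-31G(d)//B3LYP-D3(BJ)/def2-SVP the barrier, counted from the separated molecules, rises by 1.8 kcal/mol; both barriers are in electronic energy in the gas phase. One last functional remains, on a single basis set. There, from B3LYP-D3(BJ)/def2-SVP to ωB97X-D/6-311+G(d,p)//B3LYP-D3(BJ)/def2-SVP the barrier, counted from the separated molecules, rises by 3.6 kcal/mol; both barriers are in electronic energy in the gas phase.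

The barriers themselves come now, in the same order. Level after level on the same structures (the saddle point and the minima on both sides, from B3LYP-D3(BJ)/def2-SVP), the barrier in electronic energy above the separated molecules in the gas phase reads 8.5 kcal/mol at B3LYP-D3(BJ)/def2-SVP, 14.6 kcal/mol at B3LYP/6-31G(d), 11.1 kcal/mol at B3LYP-D3(BJ)/def2-TZVP, 11.1 kcal/mol at M06-2X/6-311+G(d,p), 10.3 kcal/mol at M06-2X/6-31G(d) and 12.1 kcal/mol at ωB97X-D/6-311+G(d,p).

The two sides of the step remain to be compared. The geometry's own level assigns them a -58.7 kcal/mol reaction energy in electronic energy between the separate, relaxed molecules of the two sides at B3LYP-D3(BJ)/def2-SVP in the gas phase. The two single points on the same hybrid functional come to a -53.1 kcal/mol reaction energy in electronic energy between the separate, relaxed molecules of the two sides at B3LYP/6-31G(d)//B3LYP-D3(BJ)/def2-SVP in the gas phase and a -52.7 kcal/mol reaction energy in electronic energy between the separate, relaxed molecules of the two sides at B3LYP-D3(BJ)/def2-TZVP//B3LYP-D3(BJ)/def2-SVP in the gas phase. The pair on the next functional comes to a -65.2 kcal/mol reaction energy in electronic energy between the separate, relaxed molecules of the two sides at M06-2X/6-311+G(d,p)//B3LYP-D3(BJ)/def2-SVP in the gas phase and a -68.7 kcal/mol reaction energy in electronic energy between the separate, relaxed molecules of the two sides at M06-2X/6-31G(d)//B3LYP-D3(BJ)/def2-SVP in the gas phase. The remaining level closes the series with a -65.1 kcal/mol reaction energy in electronic energy between the separate, relaxed molecules of the two sides at ωB97X-D/6-311+G(d,p)//B3LYP-D3(BJ)/def2-SVP in the gas phase.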